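`C[N:9]([CH2:4][CH:8]=[CH2:5])[C:1](C(F)(F)F)=[CH2:7]>>C/[N:9]=[C:1](/C(F)(F)F)[CH2:7][CH2:5][CH:8]=[CH2:4]`

`COC(OC)[C:1]([N:9](C)[CH2:4][CH:8]=[CH2:5])=[CH2:7]>>COC(OC)/[C:1](=[N:9]/C)[CH2:7][CH2:5][CH:8]=[CH2:4]`

The two reactions drawn here belong to one class: read from left to right, each is a Claisen-type [3,3]-sigmatropic rearrangement of an allyl vinyl or allyl aryl ether, sulfide or amine. In both the trifluoromethyl member and the dimethoxymethyl member, the nitrogen N9 carries three groups: a methyl group, an allyl chain running through C4, C8 and C5, and a vinyl unit in which C1 is double-bonded to the methylene end C7. Each reactant is a tertiary amine with two carbon-carbon double bonds, C8-C5 and C7-C1. In both reactions, C7-C5 forms and N9-C4 breaks. C1-N9 rises to a double bond, C4-C8 rises to a double bond, C7-C1 drops to a single bond and C8-C5 drops to a single bond. The reacting atoms N9, C4, C8, C5, C7 and C1 form a ring of six atoms, a chair at the transition state. The changed group stands on C1, outside that ring: a trifluoromethyl group, whose carbon bears three fluorines, or a dimethoxymethyl group, whose carbon bears one hydrogen and two methoxy groups. C1 takes part in neither C7-C5 nor N9-C4: it is bonded directly to C7 and to N9, one atom of each of these two bonds. Each product is an imine with C1 double-bonded to N9. N9 keeps its methyl group, and C1 keeps the changed group and carries a four-carbon chain running through C7, C5, C8 and C4, with its double bond between C8 and C4.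

The two barriers have the same kind of zero: the reactant at its lowest located minimum; two barriers that lie 1.0 kcal/mol or less apart count as too close to call; the kind of energy and the medium stay the same throughout: electronic energy, in the gas phase; both levels use one set of geometries, optimised at B3LYP-D3(BJ)/def2-SVP. At B3LYP/def2-SVP one finds a barrier of 37.0 kcal/mol for the trifluoromethyl member and of 38.2 kcal/mol for the dimethoxymethyl member: the trifluoromethyl member has the lower barrier, by 1.2 kcal/mol. At B3LYP-D3(BJ)/def2-SVP the barrier is 34.1 kcal/mol for the trifluoromethyl member and 36.3 kcal/mol for the dimethoxymethyl member; the trifluoromethyl member's is the lower by 2.2 kcal/mol. Between B3LYP/def2-SVP and B3LYP-D3(BJ)/def2-SVP the two barriers move by -2.9 kcal/mol (the trifluoromethyl member) and -1.9 kcal/mol (the dimethoxymethyl member); the gap, the dimethoxymethyl member's barrier less the trifluoromethyl member's, goes from +1.2 kcal/mol to +2.2 kcal/mol: a move of 1.0 kcal/mol. Over 1,500 counted pairs, made of 1,538 reactions of this class, the same change of level moves a barrier by 3.3 kcal/mol in the median and a pair's gap by 0.5 kcal/mol, sizes without sign; eight of ten gaps move by 1.0 kcal/mol or less; among the 877 pairs with a called gap at B3LYP/def2-SVP the order is the same at B3LYP-D3(BJ)/def2-SVP for 732, the other way round for none and too close to call for 145; this pair is among those counted. Should a further pair of this class come up, what the gap is at B3LYP/def2-SVP serves as the estimate at B3LYP-D3(BJ)/def2-SVP, and eight of ten stay within 1.0 kcal/mol of that; the barriers themselves move at least twice as far: 3.3 kcal/mol in the median against 0.5 kcal/mol; how true either level is lies outside these numbers. This pair's own move of the gap, 1.0 kcal/mol, lies within the 1.0 kcal/mol that covers eight cases of ten; and the order stands: the lower barrier is the trifluoromethyl member's at B3LYP/def2-SVP and at B3LYP-D3(BJ)/def2-SVP.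

How often such an estimate holds was counted on some computed cases of the class; for further cases it may hold less often.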